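What lay before the forecaster was the reaction as drawn, the bonds that change, the level and the medium; no number of the calculation lay before it. The drawing is `CC(C)(C)[N+:3](=[CH2:1])[O-:7].COC(=O)[CH:4]=[CH2:8]>>COC(=O)[C@H:4]1[O:7][N:3](C(C)(C)C)[CH2:1][CH2:8]1`. As drawn, from left to right, this step is a 1,3-dipolar cycloaddition of a nitrone to an alkene. Partner A is `[CH2:1]=[N+:3]([O-:7])C(C)(C)C`, which bears C1, N3 and O7, and partner B is `[CH2:8]=[CH:4]C(=O)OC`, which bears C4 and C8. In partner A, C1 is a methylene end joined by a double bond to N3. N3 carries a formal positive charge, the tert-butyl group and O7, and O7 carries a formal negative charge. In partner B, the double bond joins C8, a methylene end, to C4, and C4 bears the ester group. Two bonds form, C1-C8 and O7-C4, and the atoms C1, N3, O7, C4 and C8 close a ring of five atoms in the product. C1-N3 drops to a single bond, and C8-C4 drops to a single bond.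

The forecaster reasoned that the ester group would lower the empty orbital of the alkene and speed bond formation at C8. The forecaster assumed that the termini of the dipole would not be strongly polarized, and it expected the tert-butyl group to add some cost. The forecaster inferred a figure for the barrier above the complex of the two partners from these factors. The forecaster argued that the ester group would activate C8 toward attack by C1, so C1-C8 should be the shorter forming bond and O7-C4 the longer one. The forecaster expected both forming bonds to stay long relative to their final values, which should place the transition state early on the path.

The calculation then takes up the same structures. The path runs in one stage. The optimised transition state is exo, with the ester carbonyl group s-cis to the C8-C4 double bond, and the reacting atoms form a ring of five atoms. This saddle point has a single imaginary frequency of 465i cm-1. The product holds a C1-C8 distance of 1.54 Å at the product end of the path and an O7-C4 distance of 1.45 Å. The saddle point shows a C1-C8 distance of 1.99 Å at the transition state. The forecast of 2.15 Å for C1-C8 came out 0.16 Å too long. For the other forming bond it shows an O7-C4 distance of 2.28 Å. The forecast of 2.45 Å for O7-C4 came out 0.17 Å too long.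

Lengths give way to bond orders. Bond orders are Wiberg bond orders in the IAO basis and charges are IAO charges, at B3LYP-D3(BJ)/def2-SVP. The saddle point carries a bond order of 0.50 for C1-C8 at the transition state and a bond order of 0.28 for O7-C4. Among the bonds of the two partners, the calculation has a bond order of 1.31 for C1-N3, a bond order of 1.45 for C8-C4 and a bond order of 1.27 for N3-O7. C1-C8 stands at 50% of its change in bond order, and O7-C4 stands at 29% of its change in bond order. On average the two forming bonds stand at 40% of their change in bond order. The blind forecast that the transition state would be early holds: this is an early transition state. Along the path O7-C4 lags behind C1-C8. The same structure has a synchronicity of 0.74 at the transition state. C1-C8 makes up 90% of the stretching of the two forming bonds in the imaginary mode, and O7-C4 makes up 10% of the stretching of the two forming bonds in the imaginary mode. Between the two molecules, partner A has given up 0.08 e of charge at the transition state, and partner B has taken up 0.08 e of charge at the transition state.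

Now the energies. Unless something else is named, an energy here is an electronic energy at B3LYP-D3(BJ)/def2-TZVP on geometries from B3LYP-D3(BJ)/def2-SVP in the gas phase and a barrier is counted from the complex of the two partners. The electronic distortion energy of partner B at B3LYP-D3(BJ)/def2-SVP in the gas phase, 9.3 kcal/mol, is smaller than that of partner A, 12.5 kcal/mol. Against these two costs stands an electronic interaction energy of -20.2 kcal/mol between the two distorted partners at the transition state at B3LYP-D3(BJ)/def2-SVP in the gas phase. For the whole step the calculation has a reaction energy that comes to -13.0 kcal/mol between the minima at the two ends of the path, in electronic energy at B3LYP-D3(BJ)/def2-TZVP//B3LYP-D3(BJ)/def2-SVP in the gas phase. The climb to the saddle point is a barrier that comes to 13.2 kcal/mol above the complex of the two partners, in electronic energy at B3LYP-D3(BJ)/def2-TZVP//B3LYP-D3(BJ)/def2-SVP in the gas phase. The blind forecast of 13.5 kcal/mol for the barrier in electronic energy above the complex of the two partners at B3LYP-D3(BJ)/def2-TZVP//B3LYP-D3(BJ)/def2-SVP in the gas phase came out 0.3 kcal/mol too high, which counts as a hit.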